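How high is the barrier of this step, and how far does it depend on the kind of calculation used?

Let us begin with the groups that sit on or next to the reacting atoms in the reaction as drawn: `CN(C)/[CH:2]=[CH:9]/[CH:4]=[CH2:8].C=C[CH:5]=[O:1]>>C=C[C@@H:5]1[CH2:8][CH:4]=[CH:9][C@@H:2](N(C)C)[O:1]1`. As drawn, from left to right, this step is a hetero-Diels-Alder reaction of a diene with a heterodienophile.

The diene `[CH2:8]=[CH:4]/[CH:9]=[CH:2]/N(C)C` is a chain of four carbons, running C2, C9, C4, C8, with its double bonds at C9-C2 and C8-C4. It has a single substituent, a dimethylamino group, and the nitrogen of that group is bonded to C2 at one end of the chain. The other end, C8, is a plain methylene carbon with two hydrogens, and C9 and C4 each carry one hydrogen.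

The heterodienophile `C=C[CH:5]=[O:1]` is an aldehyde. C5 has its double bond to O1, one hydrogen and a vinyl group, and O1 carries nothing else.

Now pair the ends. The methylene carbon meets the aldehyde carbon, and the amino-bearing carbon meets the oxygen: C8-C5 forms and C2-O1 forms. C8-C4 drops to a single bond, C9-C2 drops to a single bond, and C5-O1 drops to a single bond, while C4-C9 rises to a double bond. The vinyl group and the dimethylamino group take part in none of these changes.

At the saddle point the reacting atoms form a ring of six atoms, and the transition state is exo.

The product `C=C[C@@H:5]1[CH2:8][CH:4]=[CH:9][C@@H:2](N(C)C)[O:1]1` holds a new six-membered ring of five carbons and one oxygen. C2 now bears the dimethylamino group, one hydrogen and O1, C5 bears the vinyl group, one hydrogen and O1, and each is drawn as a stereocentre.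

Counted from the separated molecules: electronic energies, gas phase, geometries from B3LYP-D3(BJ)/def2-SVP throughout. At B3LYP/def2-SVP this step's barrier is 20.7 kcal/mol, at B3LYP-D3(BJ)/def2-SVP 13.3 kcal/mol: a move by -7.4 kcal/mol. For that change the class's median is -7.2 kcal/mol over 638 steps computed alike; eight of ten lie between -8.9 kcal/mol and -6.0 kcal/mol; this step lies inside that span. The barrier at B3LYP/def2-SVP with the class's median added came within 1.7 kcal/mol of the barrier at B3LYP-D3(BJ)/def2-SVP in eight of ten or more of these steps: allow for as much on a next step of the class. On this step itself 20.7 kcal/mol with the median added gives 13.5 kcal/mol, 0.2 kcal/mol from the 13.3 kcal/mol at B3LYP-D3(BJ)/def2-SVP: within that allowance.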